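Which groups sit on the reacting atoms of `C=C[C:4](C(=O)OC)=[N+:7]=[N-:9].FC(F)(F)[C:6]#[CH:8]>>C=C[C@@:4]1(C(=O)OC)[N:7]=[N:9][C:6](C(F)(F)F)=[CH:8]1`? In the diazo compound `C=C[C:4](=[N+:7]=[N-:9])C(=O)OC`, C4 carries a vinyl group and a methyl ester group, and a double bond joins it to N7. N7 bears the formal positive charge. A second double bond joins N7 to N9, the end of the chain, which bears the formal negative charge. In the alkyne `[CH:8]#[C:6]C(F)(F)F`, a triple bond joins C6 and C8; C6 carries a trifluoromethyl group, and C8 carries one hydrogen.

The step drawn here, read from left to right, is a 1,3-dipolar cycloaddition of a diazo compound to an alkyne.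

Which atoms become bonded? Two bonds form. C4-C8 forms between the diazo carbon and the alkyne carbon that carries the hydrogen. N9-C6 forms between the end nitrogen of the chain and the alkyne carbon that carries the trifluoromethyl group.

What happens to the bonds already there? C4-N7 drops to a single bond. C8-C6 drops to a double bond.

What is new in the product, `C=C[C@:4]1(C(=O)OC)[CH:8]=[C:6](C(F)(F)F)[N:9]=[N:7]1`? It holds a ring of five atoms, closed by the two new bonds, and it has no formal charges. C4 now bears the vinyl group, the methyl ester group, N7 and C8; these are four different neighbours, and the product is drawn with one configuration at C4. C6 bears the trifluoromethyl group, N9 and C8, and C8 keeps its hydrogen. N7 takes part in no new bond, and a double bond joins it to N9 in the ring.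

The geometries come from B3LYP-D3(BJ)/def2-SVP; the barriers, electronic energies in the gas phase, count from the separated molecules.

This step's barrier is 12.4 kcal/mol at B3LYP-D3(BJ)/def2-SVP and 15.3 kcal/mol at B3LYP-D3(BJ)/def2-TZVP: it moves by +2.9 kcal/mol.

The 226 steps of its class computed alike show +2.8 kcal/mol in the median for that change, eight of ten between +1.8 kcal/mol and +4.6 kcal/mol: this step lies inside that span.

What to allow for on a next step of this class computed alike: 1.8 kcal/mol around the barrier at B3LYP-D3(BJ)/def2-SVP with the class's median added, as in eight of ten or more of these steps.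

On this step itself 12.4 kcal/mol with the median added gives 15.2 kcal/mol, 0.1 kcal/mol from the 15.3 kcal/mol at B3LYP-D3(BJ)/def2-TZVP: within that allowance.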